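The groups at the reacting atoms can be read directly from the reaction as drawn: `C/[N+:1]([O-:6])=[CH:7]/c1ccc(Cl)cc1.FC(F)(F)[C:3]#[CH:4]>>C[N:1]1[O:6][CH:4]=[C:3](C(F)(F)F)[C@H:7]1c1ccc(Cl)cc1`. As drawn, from left to right, this step is a 1,3-dipolar cycloaddition of a nitrone to an alkyne. In `C/[N+:1]([O-:6])=[CH:7]/c1ccc(Cl)cc1`, C7 carries one hydrogen and a para-chlorophenyl ring and is joined to N1 by a double bond. N1 carries a methyl group and a positive formal charge, and it is singly bonded to O6, which carries a negative formal charge and has no other neighbour. The methyl group on N1 and the aryl ring on C7 stand on opposite sides of the C7-N1 double bond. In `FC(F)(F)[C:3]#[CH:4]`, a triple bond joins C3 to C4. C3 carries the trifluoromethyl group, whose three fluorine atoms stand one carbon away from the triple bond, and C4 carries one hydrogen. The two ends of the alkyne are therefore different, and the drawn product tells which end meets which atom of the other molecule. Two bonds form: C7-C3 joins the aryl-bearing carbon to the alkyne carbon with the trifluoromethyl group, and O6-C4 joins the oxygen to the alkyne carbon with the hydrogen. C7-N1 drops to a single bond, and C3-C4 is a double bond in the product, `C[N:1]1[O:6][CH:4]=[C:3](C(F)(F)F)[C@H:7]1c1ccc(Cl)cc1`. New in that structure is a five-membered ring of N1, O6, C4, C3 and C7, in which the formal charges of N1 and O6 are gone. C7 is now a stereocentre bearing the aryl ring and a hydrogen, and it is drawn with one configuration. Counted from the separated molecules: electronic energies, gas phase, geometries from B3LYP-D3(BJ)/def2-SVP throughout. Between B3LYP/def2-SVP and B3LYP-D3(BJ)/def2-SVP this step's barrier moves by -8.6 kcal/mol: from 13.4 kcal/mol to 4.8 kcal/mol. Over 194 steps of the class, computed alike, that change has a median of -7.7 kcal/mol; its middle eight tenths run from -9.1 kcal/mol to -6.1 kcal/mol: this step lies inside that span. The barrier at B3LYP/def2-SVP with the class's median added came within 1.6 kcal/mol of the barrier at B3LYP-D3(BJ)/def2-SVP in eight of ten or more of these steps: allow for as much on a next step of the class. On this step itself 13.4 kcal/mol with the median added gives 5.7 kcal/mol, 0.9 kcal/mol from the 4.8 kcal/mol at B3LYP-D3(BJ)/def2-SVP: within that allowance.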